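`O=[C:8]=[C:7](F)F.FC(F)(F)[C:6]#[C:4]C1CCC1`

Two fluorine atoms sit on C7, the neighbour of the carbonyl carbon C8. C8 carries the oxygen through one double bond and is tied to C7 through another. On the other molecule a triple bond joins C6 and C4. C6 bears a trifluoromethyl group, and C4 bears a cyclobutyl group. Neither C6 nor C4 carries a hydrogen atom, and C7 and C8 carry none either. The reaction as drawn is `O=[C:8]=[C:7](F)F.FC(F)(F)[C:6]#[C:4]C1CCC1>>O=[C:8]1[C:7](F)(F)[C:4](C2CCC2)=[C:6]1C(F)(F)F`. The step drawn here, read from left to right, is a [2+2] cycloaddition of a ketene with an alkyne to a cyclobutenone.

Reading the two sides against each other, C7 ends up bonded to C4, and C8 ends up bonded to C6. C7-C4 forms and C8-C6 forms, so two new bonds close a ring made of C4, C6, C7 and C8. C7-C8 drops to a single bond. C6-C4 is a triple bond on the left and a double bond on the right. The oxygen stays on C8 and the two fluorines stay on C7, while C6 keeps its trifluoromethyl group and C4 keeps its cyclobutyl group.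

The drawing leaves open how these changes run along the path. Energies are given in electronic energy at B3LYP-D3(BJ)/def2-SVP in the gas phase and a barrier is counted from the complex of the two partners, unless something else is named. By bond order is meant the Wiberg bond order in the IAO basis.

Where does the transition state lie? The transition state lies at 12% of the stretch of the path in which the bonds change. The pairs of atoms to look at there are C8 with C6 and C7 with C4. 12% into the stretch of the path in which the bonds change, the electronic energy at B3LYP-D3(BJ)/def2-SVP in the gas phase stands at 8.7 kcal/mol above the complex of the two partners; C7-C4 is 2.86 Å long (bond order 0.07), C8-C6 is 2.00 Å long (0.31).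

Which of the two new bonds has come further at that saddle point? C8-C6 is further along than C7-C4 at the transition state.

How high is the climb to the transition state? The calculation gives a barrier of 8.7 kcal/mol above the complex of the two partners, in electronic energy at B3LYP-D3(BJ)/def2-SVP in the gas phase. Beside it stands a barrier of 11.0 kcal/mol above the complex of the two partners, in electronic energy at ωB97M-V/def2-TZVP//B3LYP-D3(BJ)/def2-SVP in the gas phase.

Do C7-C4 and C8-C6 change together or one after the other? Along the path C7-C4 lags behind C8-C6. C8-C6 has made half of its change by 17% of the stretch of the path in which the bonds change, and C7-C4 has made half of its change by 68% of that stretch. The path runs in two stages through a single transition state, with no minimum between them.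

Now the atoms to look at are C7 and C4, with C8 and C6 beside them. 99% into the stretch of the path in which the bonds change, the electronic energy at B3LYP-D3(BJ)/def2-SVP in the gas phase stands at 34.8 kcal/mol below the complex of the two partners; C7-C4 is 1.64 Å long (bond order 0.88), C8-C6 is 1.49 Å long (0.97). From the point at 99% of that stretch the energy has 33.8 kcal/mol yet to fall to the minimum at the product end of the path. The path has a -68.6 kcal/mol reaction energy between the minima at the two ends of the path, in electronic energy at B3LYP-D3(BJ)/def2-SVP in the gas phase.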